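Bonds to make and bonds to break, by atom label, start from the drawing: `C=C[N:6]=[N+:9]=[N-:4].C1CC[C:8](=[CH2:7])C1>>C=C[N:6]1[N:9]=[N:4][C:8]2(CCCC2)[CH2:7]1`. As drawn, from left to right, this step is a 1,3-dipolar cycloaddition of an azide to an alkene.

Two bonds form: N6-C7, from the nitrogen that carries the vinyl group to the methylene end of the alkene, and N4-C8, from the terminal nitrogen of the azide to the ring carbon of the alkene. No bond is lost outright on the way from left to right. C7-C8 drops to a single bond, and N6-N9 drops to a single bond.

On the left stand two molecules. The first, `C=C[N:6]=[N+:9]=[N-:4]`, is vinyl azide: an open chain of three nitrogens in the order N6, N9, N4, with a formal plus charge on N9 and a formal minus charge on N4. The second, `[CH2:7]=[C:8]1CCCC1`, is methylenecyclopentane, a carbocycle of five atoms with an exocyclic double bond. C7 is the outer carbon of that double bond and bears two hydrogens. C8 is the ring member of that double bond and bears no hydrogen.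

On the right stands one molecule, `C=C[N:6]1[CH2:7][C:8]2(CCCC2)[N:4]=[N:9]1`, with no formal charges. Its new ring has five atoms, three of them nitrogen and two of them carbon. C8 is a spiro centre, shared between this new ring and the carbocycle.

In this class two molecules become one; the geometries, the harmonic frequencies and the energies all come from one level, B3LYP-D3(BJ)/def2-SVP in the gas phase; the two reaction energies told here are taken between the separate, relaxed molecules of the two sides, as the product side's energy less the reactant side's; each species counts as an ideal gas at 1 atm, 298.15 K. A correction of +15.7 kcal/mol leads from this step's reaction energy of -32.1 kcal/mol in electronic energy to -16.4 kcal/mol in free energy. By itself the entropy term is +12.5 kcal/mol: of two molecules' translation and rotation only one molecule's is left in the product; zero-point energy and thermal enthalpy make up the other +3.2 kcal/mol of the correction. Across all classes, over 22,021 computed steps in which two molecules become one (none larger than 28 non-hydrogen atoms), the corrections centre on a median of +18.1 kcal/mol, with four in five between +16.1 kcal/mol and +19.7 kcal/mol; a step of an unknown class can go by this: add 18.1 kcal/mol to its electronic reaction energy, give or take 2.0 kcal/mol. The margin is too narrow for some kinds of joining, though, whose correction is only about 15 kcal/mol. In this class by itself 636 steps are counted: a median correction of +17.5 kcal/mol, with four in five from +16.6 kcal/mol to +18.5 kcal/mol; this step's own correction lies under that range. With the class known, add 17.5 kcal/mol to a further step's electronic reaction energy to get the one in free energy, with a margin of 1.0 kcal/mol (how far that range reaches from its median); it is the correction's spread that the margin measures: how accurate the reaction energy is at this level is another matter. Worked on this step, the rule by the count of molecules gives -14.0 kcal/mol; computed: -16.4 kcal/mol; 2.4 kcal/mol apart, outside the count's margin of 2.0 kcal/mol. The class's rule yields -32.1 kcal/mol plus 17.5 kcal/mol, that is -14.6 kcal/mol, and leaves 1.8 kcal/mol to the computed -16.4 kcal/mol: outside the class's margin of 1.0 kcal/mol; here the class's rule comes nearer.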